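`C[Si](C)(C)[C@@H:2]1[C:4](=O)[CH:1]=[C:8]1CC#N>>C[Si](C)(C)/[CH:2]=[C:8](/CC#N)[CH:1]=[C:4]=O`

`COC[C:8]1=[CH:1][C:4](=O)[C@H:2]1[Si](C)(C)C>>COC/[C:8]([CH:1]=[C:4]=O)=[CH:2]/[Si](C)(C)C`

Read from left to right, both reactions drawn here are of one class: each is an electrocyclic ring opening of a cyclobutenone to a vinylketene.

The cyanomethyl member and the methoxymethyl member are built on one skeleton: a four-membered carbon ring that holds a ketone and a ring double bond. Around that ring, C4 is the carbonyl carbon. C1 carries a hydrogen and is joined to C8 by the ring double bond. C2 carries a hydrogen and the trimethylsilyl group, and it closes the ring by bonding to both C4 and C8. The bond changes are alike in both reactions. C4-C2 breaks, and that opens the ring. In the same step C1-C8 drops to a single bond, while C8-C2 and C4-C1 each rise to a double bond. The drawing shows no bond between atoms that were unconnected at the start. The one group that differs sits on C8, and it is the group that names each member. Each version reaches C8 through a methylene carbon outside the ring, which carries the cyano group in one member and the methoxy group in the other. C8 is bonded to C2, one end of the bond that breaks. Each product is an open chain: C2 with its silyl group, then C8 with the varied group, then C1, then C4 with its oxygen as the ketene end.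

The two barriers have the same kind of zero: the reactant at its lowest located minimum; both levels use one set of geometries, optimised at B3LYP-D3(BJ)/def2-SVP; the barriers are given in electronic energy, in the gas phase; two barriers that lie 1.0 kcal/mol or less apart count as too close to call.

At M06-2X/def2-TZVP the barrier is 23.5 kcal/mol for the cyanomethyl member and 22.4 kcal/mol for the methoxymethyl member: the two lie 1.1 kcal/mol apart, and the methoxymethyl member has the lower barrier.

The barriers at ωB97M-V/def2-TZVP are 23.9 kcal/mol for the cyanomethyl member and 23.2 kcal/mol for the methoxymethyl member: 0.7 kcal/mol apart, and so too close to call.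

Between M06-2X/def2-TZVP and ωB97M-V/def2-TZVP the two barriers move by +0.4 kcal/mol (the cyanomethyl member) and +0.8 kcal/mol (the methoxymethyl member); the gap between the two, counted as the methoxymethyl member's barrier less the cyanomethyl member's, changes from -1.1 kcal/mol to -0.7 kcal/mol, by 0.4 kcal/mol.

Among 350 counted pairs that 307 reactions of the class form, by size, the median move is 0.8 kcal/mol for a barrier and 0.2 kcal/mol for a gap, and eight gaps of ten move by 0.4 kcal/mol or less; the order that is called at M06-2X/def2-TZVP, in 223 pairs, stands at ωB97M-V/def2-TZVP in 205, is turned round in none and is too close to call in 18; the count takes in this pair too.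

Where a further pair of the class comes in, the gap at M06-2X/def2-TZVP carries over to ωB97M-V/def2-TZVP as it is, within 0.4 kcal/mol in eight cases of ten; a barrier by itself moves by 0.8 kcal/mol in the median, at least twice as far as a gap (0.2 kcal/mol); these numbers leave aside how near either level comes to the truth.

Here the gap moves by 0.4 kcal/mol, which is within the allowance of 0.4 kcal/mol; the order of the two is called at M06-2X/def2-TZVP and too close to call at ωB97M-V/def2-TZVP.

How often such an estimate holds was counted on some computed cases of the class; for further cases it may hold less often.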